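`[H]/N=C(/C)[C:2](=C)/[N+:8](O)=[C-:3]/[H]`

The question is how far the barrier of this step depends on the method of calculation, and what allowance that leaves for a next step of its class. A hydroxyl group sits on the positively charged N8, a single hydrogen on the negatively charged C3, and a methylene group on C2 in the reaction `[H]/N=C(/C)[C:2](=C)/[N+:8](O)=[C-:3]/[H]>>[H]/N=C(/C)[C:2](=C)/[CH:3]=[N:8]/O`. A class here gathers steps in which the same bonds change; in this step a carbon-carbon bond forms and a carbon-nitrogen bond breaks; its fellow members are steps that start from one molecule, from a public data set, recomputed here. Membership goes by the changing bonds and by which of them share an atom, not by what else the molecule bears; the largest member has 10 non-hydrogen atoms. The reactant is an open-chain molecule that carries its two formal charges on neighbouring atoms, N8 and C3, which are joined by a double bond. C2 holds a double bond to its methylene group, a single bond to N8 and a single bond to the neighbouring imine carbon. That imine carbon carries a methyl group and a double bond to a nitrogen with one hydrogen. N8 has three neighbours, C2, C3 and the hydroxyl oxygen, while C3 has two, N8 and its hydrogen. C2-N8 breaks and C2-C3 forms, so C2 passes from the nitrogen to the adjacent carbon. The product is an oxime: C3 now bears C2, its hydrogen and the double bond to N8, and both formal charges are gone. Electronic energies in the gas phase, barriers from the minimum at the reactant end of the path; both levels on geometries from B3LYP-D3(BJ)/def2-SVP. +0.6 kcal/mol: by so much this step's barrier moves from M06-2X/def2-TZVP, 42.6 kcal/mol, to ωB97M-V/def2-TZVP, 43.2 kcal/mol. That move has a median of -0.4 kcal/mol in its class (155 steps computed alike) and runs from -1.3 kcal/mol to +1.2 kcal/mol in eight of ten: this step lies inside that span. From M06-2X/def2-TZVP to ωB97M-V/def2-TZVP the class hardly moves in the median, by -0.4 kcal/mol; a next step of this class computed alike is best given the allowance: 1.6 kcal/mol around its barrier at M06-2X/def2-TZVP with the median added, which held for eight of ten or more of the counted steps. Taken as it is, this step's barrier at M06-2X/def2-TZVP misses the one at ωB97M-V/def2-TZVP by 0.6 kcal/mol; with the median added the sum reads 42.2 kcal/mol and misses by 1.0 kcal/mol: within the allowance; for this one step adding the median widens the miss. This step is one of the 155 steps counted.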